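The question is which bonds change in the step `C[C:10]1=[C:3](C(F)F)[C:7](=[O:2])[C:6](=[O:5])[N:4]1C>>C/[C:10]([C:3](C(F)F)=[C:7]=[O:2])=[N:4]\C.[C-:6]#[O+:5]`, and between which labelled atoms. In the reactant `C[C:10]1=[C:3](C(F)F)[C:7](=[O:2])[C:6](=[O:5])[N:4]1C`, one methyl group sits on N4, another on C10 and a difluoromethyl group on C3, the neighbour of C7; O2 is the carbonyl oxygen on C7, and O5 is the carbonyl oxygen on C6. The step drawn here, read from left to right, is a loss of carbon monoxide from a pyrrole-2,3-dione to an imidoylketene. The five-membered ring of the reactant runs N4, C6, C7, C3, C10 and back to N4, with a double bond between C3 and C10. The product side holds two molecules: `C/[N:4]=[C:10](\C)[C:3](=[C:7]=[O:2])C(F)F` is an open chain, and `[C-:6]#[O+:5]` is carbon monoxide, made up of C6 and O5, with a formal negative charge on C6 and a formal positive charge on O5. Two bonds break: N4-C6 and C6-C7. These are the two bonds that hold C6 in the ring, and the ring opens. No new bond joins two atoms that were unbonded in the reactant. N4-C10 rises to a double bond, and C3-C10 drops to a single bond. C7-C3 rises to a double bond, and C7 stands between C3 and O2 with a double bond to each. C6-O5, a double bond in the reactant, is drawn as a triple bond in `[C-]#[O+]`. By reaction energy is meant the difference between the separate, relaxed molecules of the two sides; the comparison is of electronic energies in the gas phase; both levels are run on one set of geometries, from B3LYP-D3(BJ)/def2-SVP. From B3LYP/def2-SVP to B3LYP-D3(BJ)/def2-SVP this step's reaction energy goes from 40.7 kcal/mol to 44.6 kcal/mol: the reaction energy shifts by +3.9 kcal/mol. Over 226 counted steps of this class, the shift has its median at +3.9 kcal/mol; +3.4 kcal/mol to +4.2 kcal/mol holds eight of ten; this step, one of those counted, lies inside that span. On a further step of the class, its reaction energy at B3LYP/def2-SVP plus 3.9 kcal/mol stands for the one at B3LYP-D3(BJ)/def2-SVP, allowing 0.5 kcal/mol (how far the span above reaches from its median); the margin tells how well the one level can stand in for the other in this class, not how accurate either is. On this step 40.7 kcal/mol plus 3.9 kcal/mol gives 44.6 kcal/mol, which is the value computed at B3LYP-D3(BJ)/def2-SVP to the tenth. For steps of this kind the more reliable ωB97M-V/def2-TZVP puts the reaction energy about 11 kcal/mol lower than B3LYP-D3(BJ)/def2-SVP does, which would make it about +34 kcal/mol for this step.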